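In the step `CC(C)[C:2](=[O:5])[Si:7](C)(C)C>>CC(C)[C:2][O:5][Si:7](C)(C)C`, the carbonyl carbon C2 bears an isopropyl group, the doubly bonded oxygen O5 and a trimethylsilyl group joined through Si7. The step drawn here, read from left to right, is a 1,2-shift of silicon from carbon to oxygen in an acylsilane. The left side is a single neutral molecule in which silicon stands directly on the carbonyl carbon, with no atom between them. The right side is a single neutral isomer of it, in which O5 stands between C2 and Si7, so the chain of atoms runs from the isopropyl group through C2 and O5 to silicon. Si7-O5 is the new bond on the product side, joining silicon to the oxygen. The bond Si7-C2 breaks and is absent from the right side. C2-O5 drops to a single bond. On the product side C2 has two bonds as drawn and no hydrogen, and no formal charge is drawn on it. The two reaction energies told here are taken between the reactant and the product, each at its lowest located minimum, as the product side's energy less the reactant side's; geometries, harmonic frequencies and energies are all computed at B3LYP-D3(BJ)/def2-SVP in the gas phase; the class is one in which one molecule becomes another. The electronic reaction energy of this step, 30.8 kcal/mol, becomes 29.8 kcal/mol with zero-point energy: the correction amounts to -1.0 kcal/mol. Zero-point energy is what vibrations hold even at absolute zero; the number of molecules stays the same, so no free motion is traded for vibration: the correction comes from vibrations that have grown stiffer or softer. Over all 14,077 computed steps in which one molecule becomes another, whatever their class, none larger than 26 non-hydrogen atoms, the median correction is 0.0 kcal/mol, four in five from -0.9 kcal/mol to +1.8 kcal/mol; without a class to go by, the estimate is the electronic reaction energy itself, give or take 1.8 kcal/mol. Among 105 counted steps of this class the median correction is -0.7 kcal/mol; -0.9 kcal/mol to -0.3 kcal/mol holds four in five; this step lies under that range. The reaction energy with zero-point energy of a further step of this class is estimated by its electronic reaction energy less 0.7 kcal/mol, the margin being 0.4 kcal/mol (how far that range reaches from its median); the margins told here describe the correction's spread, not the reaction energy's accuracy. On this step the coarser rule adds nothing: 30.8 kcal/mol against 29.8 kcal/mol computed, 1.0 kcal/mol apart, inside the coarser rule's margin of 1.8 kcal/mol. The class's rule on this step: 30.8 kcal/mol less 0.7 kcal/mol gives 30.1 kcal/mol, 0.3 kcal/mol from the computed 29.8 kcal/mol, inside the class's margin of 0.4 kcal/mol; of the two the class's rule lands nearer; a step beyond the end of the class's range that lies nearer the median can still lie inside the class's margin, which is that range's longer side.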